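Notes to self, silyl shift, one group changed. Start from the drawings: `C[C:8](=[O:5])[N:9](C)[SiH2:3]C1CC1` and `C[C:8](=[O:5])[N:9](C)[SiH2:3]C(F)(F)F`. In both, the acetyl carbon C8 carries O5 and a methyl group, and it is bonded to N9. N9 carries a methyl group of its own and Si3. Si3 has two hydrogens and one further group, a cyclopropyl ring in one member and a trifluoromethyl group in the other. That group sits directly on Si3, the atom that moves from N9 to O5. Si3-O5 forms and Si3-N9 breaks. N9-C8 rises to a double bond, while C8-O5 drops to a single bond.

From the structures one would expect Si3 to be bound to N9 and O5 at once in the transition region, effectively five-coordinate. The forecaster reasoned that a strongly withdrawing group on silicon should stabilise this expanded coordination. It expected the trifluoromethyl group to make silicon a stronger Lewis acid and to help the oxygen bind. It thought the cyclopropyl group would give no such help. The forecaster expected the trifluoromethyl member to have the lower barrier and guessed a size for the gap.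

The level is ωB97M-V/def2-TZVP//B3LYP-D3(BJ)/def2-SVP in the gas phase and the energies are given in electronic energy, unless something else is named; a barrier is counted from the reactant at its lowest located minimum. On the direction, the blind forecast that the trifluoromethyl member would have the lower barrier holds: the barrier in electronic energy above the reactant at its lowest located minimum at ωB97M-V/def2-TZVP//B3LYP-D3(BJ)/def2-SVP in the gas phase for the trifluoromethyl member, 6.7 kcal/mol, is lower than that for the cyclopropyl member, 13.1 kcal/mol. The blind forecast of 4.0 kcal/mol for the gap by which the trifluoromethyl member would lie below the other, both barriers taken in electronic energy above the reactant at its lowest located minimum at ωB97M-V/def2-TZVP//B3LYP-D3(BJ)/def2-SVP in the gas phase, came out 2.4 kcal/mol too small. Stepping from the trifluoromethyl group to the cyclopropyl ring in the calculation, the barrier in electronic energy above the reactant at its lowest located minimum at ωB97M-V/def2-TZVP//B3LYP-D3(BJ)/def2-SVP in the gas phase of the cyclopropyl member lies 6.4 kcal/mol above that of the trifluoromethyl member.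

Now the two transition states, one bond at a time, beginning with the bond that forms. Take Si3-O5: Si3-O5 at the transition state of the trifluoromethyl member, 1.85 Å, is shorter than that bond at the transition state of the cyclopropyl member, 1.91 Å. For how far each bond has come, the bond orders are of Wiberg's kind, in the IAO basis, at B3LYP-D3(BJ)/def2-SVP. The share of its change in bond order that Si3-O5 has made at the transition state of the cyclopropyl member, 62%, is smaller than that at the transition state of the trifluoromethyl member, 68%.

Then the bond that breaks. The optimised structures give Si3-N9 at the transition state of the trifluoromethyl member, 2.06 Å, and that bond at the transition state of the cyclopropyl member, 2.06 Å, are about the same. The share of its change in bond order that Si3-N9 has made at the transition state of the trifluoromethyl member, 55%, is larger than that at the transition state of the cyclopropyl member, 49%.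

Placing each saddle point along its step, the transition state of the cyclopropyl member is central, and the transition state of the trifluoromethyl member is late.

The step ends at `C/[N:9]=[C:8](\C)[O:5][SiH2:3]C1CC1` or `C/[N:9]=[C:8](\C)[O:5][SiH2:3]C(F)(F)F`, with the silyl group on O5. At that end, the reaction energy in electronic energy between the separate, relaxed molecules of the two sides at ωB97M-V/def2-TZVP//B3LYP-D3(BJ)/def2-SVP in the gas phase for the trifluoromethyl member, 4.3 kcal/mol, and that for the cyclopropyl member, 4.5 kcal/mol, are about the same.

Last, the two barriers again, from the method that made the geometries: the barrier in electronic energy above the reactant at its lowest located minimum at B3LYP-D3(BJ)/def2-SVP in the gas phase for the cyclopropyl member, 15.2 kcal/mol, is higher than that for the trifluoromethyl member, 9.1 kcal/mol.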